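In `CC(=O)O[C:7](=[CH2:3])[CH-:5][N+:4](C)=[CH2:6]>>CC(=O)O[C:7]1=[CH:5][N:4](C)[CH2:6][CH2:3]1`, the bond to be made is C6-C3, which forms between the two methylene ends of the chain; N4-C6 drops to a single bond, C7-C3 drops to a single bond, C5-C7 rises to a double bond, and no bond is broken outright. The reactant is an open chain, neutral overall, that runs C3, C7, C5, N4, C6 and carries two formal charges on neighbouring atoms: positive on N4, negative on C5. C5 bears one hydrogen and stands between the charged nitrogen and C7. N4 bears a methyl group besides its two chain neighbours. C7 bears no hydrogen; its substituent is an acetate group, joined through the ester oxygen. C3 and C6 each bear two hydrogens and no substituent, and neither carries a formal charge. The product is a neutral ring of five atoms, one of them nitrogen. In it C3 and C6 are adjacent saturated ring carbons, and N4 and C5 bear no formal charge. Of this reaction's class 49 reactions are computed by us and summarised on a card (the numbers of one class's reactions, counted together); each is, as drawn, a 1,5-electrocyclisation of a C-vinyl azomethine ylide; these reactions all start from an N-methyl azomethine ylide with a CH2 end and a 1-substituted vinyl group on its other carbon, or an azomethine ylide with a CH2 end and a prop-1-en-2-yl group on its other carbon and a carbon group on nitrogen. At ωB97M-V/def2-TZVP//B3LYP-D3(BJ)/def2-SVP in the gas phase, all energies are electronic; a barrier counts from the minimum at the reactant end of the path. 8.8 kcal/mol is the card's median barrier, and 7.5 kcal/mol to 10.5 kcal/mol holds eight of ten of its barriers. On its own members, one left out at a time, the card's estimate errs by 1.0 kcal/mol on the mean and stays within two kcal/mol for 88% of them. For this reaction the estimate, the median of the other members, is 8.8 kcal/mol. The calculation on this reaction itself puts the barrier at 10.1 kcal/mol. Among the card's barriers this one lies inside the span that holds eight of ten. The estimate is 1.3 kcal/mol too low; this miss is larger than the card's mean error, 1.0 kcal/mol. At the saddle point, C6-C3: between 2.43 Å and 2.54 Å in eight of ten of the card's reactions, 2.50 Å by the card's estimate, 2.42 Å in the calculation.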